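How does this step run, from the drawn structures up to its barrier: `C1CCC[C:3](=[O+:8][O-:7])CC1.FC(F)C[OH:2]>>FC(F)C[O:2][C:3]1([O:8][OH:7])CCCCCC1`?

Let us begin with the frontier orbitals, and with names for the two molecules: partner A is `[O-:7][O+:8]=[C:3]1CCCCCC1`, which bears C3, O7 and O8, and partner B is `[OH:2]CC(F)F`, which bears O2 and H2. Partner A has the HOMO of partner A at -5.9 eV at B3LYP-D3(BJ)/def2-SVP and the LUMO of partner A at -1.5 eV at B3LYP-D3(BJ)/def2-SVP. Partner B has the HOMO of partner B at -7.9 eV at B3LYP-D3(BJ)/def2-SVP and the LUMO of partner B at 1.4 eV at B3LYP-D3(BJ)/def2-SVP. Which filled orbital lies closer to the other molecule's empty one? The gap from the HOMO of partner A to the LUMO of partner B at B3LYP-D3(BJ)/def2-SVP, 7.3 eV, is larger than the gap from the HOMO of partner B to the LUMO of partner A at B3LYP-D3(BJ)/def2-SVP, 6.4 eV. Keep those two gaps in mind while we read the structures.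

Partner A carries a seven-membered carbon ring. Its ring carbon C3 is double-bonded to O8, which has a formal positive charge and bears O7 with a formal negative charge. In partner B, O2 holds H2 and a methylene group, and the carbon next to that methylene carries two fluorine atoms. The step drawn here, read from left to right, is an addition of the O-H bond of a single water or alcohol molecule across a carbonyl oxide, computed in the gas phase. Two bonds form, C3-O2 and O7-H2, and one breaks, O2-H2, while C3-O8 drops to a single bond. So the questions are these. Does all of this happen in a single passage over one saddle point? How long are the three bonds there, and how far has each one come?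

The path runs in one stage. The optimised structure has C3-O2 at 2.12 Å and O7-H2 at 1.27 Å and O2-H2 at 1.18 Å at the transition state. For a yardstick, the ends of the path have a C3-O2 distance of 1.43 Å at the product end of the path and an O7-H2 distance of 0.97 Å, along with an O2-H2 distance of 1.00 Å at the reactant end of the path. To measure progress, note that by bond order is meant the Wiberg bond order in the IAO basis, by charge the IAO charge, at B3LYP-D3(BJ)/def2-SVP. The saddle point carries a C3-O2 bond order of 0.28 at the transition state, an O7-H2 bond order of 0.41 and an O2-H2 bond order of 0.48. What of the hydrogen on its way from O2 to O7? Along the path O7-H2 and O2-H2 change together. Where does the saddle point lie between the two ends? The three forming and breaking bonds have made 33% of their change in bond order on average at the transition state, and the transition state is early. Which way has charge moved by then? Partner A has given up 0.07 e of charge at the transition state, and partner B has taken up 0.07 e of charge at the transition state.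

Now to the energies. Unless something else is named, an energy here is an electronic energy at ωB97M-V/def2-TZVP on geometries from B3LYP-D3(BJ)/def2-SVP in the gas phase and a barrier is counted from the separated molecules. What does it cost to bend each partner into its shape at the saddle point? The electronic distortion energy of partner A at B3LYP-D3(BJ)/def2-SVP in the gas phase, 18.7 kcal/mol, is smaller than that of partner B, 20.5 kcal/mol. The calculation also has an electronic interaction energy of -45.2 kcal/mol between the two distorted partners at the transition state at B3LYP-D3(BJ)/def2-SVP in the gas phase.

How high is the barrier? The calculation gives a -1.5 kcal/mol barrier at ωB97M-V/def2-TZVP//B3LYP-D3(BJ)/def2-SVP in the gas phase, in electronic energy, above the separated molecules. Beside it stands a 9.9 kcal/mol barrier at ωB97M-V/def2-TZVP//B3LYP-D3(BJ)/def2-SVP in the gas phase, in electronic energy, above the complex of the two partners. The separated molecules first bind to a complex that lies 11.4 kcal/mol below them; the saddle point lies above that complex and below the separated molecules: hence the minus sign. Where does the step end? Its end lies at a -41.3 kcal/mol reaction energy at ωB97M-V/def2-TZVP//B3LYP-D3(BJ)/def2-SVP in the gas phase, in electronic energy, between the separate, relaxed molecules of the two sides.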